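How high is the barrier of the step `CC(=O)[N-:7][N+:1](C)=[CH2:3].CS[C:6]#[CH:9]>>CS[C:6]1=[CH:9][CH2:3][N:1](C)[N:7]1C(C)=O` in two kinds of calculation on one set of geometries, where does it lie among the steps of its class, and what is to be allowed for on a next step of that class? The step drawn here, read from left to right, is a 1,3-dipolar cycloaddition of an azomethine imine to an alkyne. The acetyl group sits on N7, which carries the formal negative charge of `[CH2:3]=[N+:1](C)[N-:7]C(C)=O`; next to it stands N1, with the formal positive charge and a methyl group, and N1 is double-bonded to C3, a methylene end with two hydrogens. N7, N1 and C3 make a chain of three atoms, with a single bond between the two nitrogens. In `[CH:9]#[C:6]SC` a methylthio group sits on C6, and C6 is triple-bonded to C9, which bears one hydrogen. Two bonds form in this step: C3-C9, a new bond from the methylene end to the hydrogen-bearing alkyne carbon, and N7-C6, a new bond from the acetyl-bearing nitrogen to the sulfur-bearing alkyne carbon. C3-N1 drops to a single bond, and C9-C6 drops to a double bond. Every atom of the two reactants stays in the product. The product `CS[C:6]1=[CH:9][CH2:3][N:1](C)[N:7]1C(C)=O` carries a new five-membered ring holding both nitrogens and three carbons, with its one double bond between C6 and C9; C6 bears the methylthio group, N7 the acetyl group, N1 the methyl group, and neither nitrogen carries a formal charge. Counted from the complex of the two partners: electronic energies, gas phase, geometries from B3LYP-D3(BJ)/def2-SVP throughout. Counted from the separated molecules this step's barrier at B3LYP-D3(BJ)/def2-SVP is 1.4 kcal/mol: the two first bind to a complex 8.5 kcal/mol below them, and it is from that complex that the climb to the saddle point starts; so the barriers here count from it. Keep basis-set superposition in mind: with a double-zeta basis, partners that sit close use each other's basis functions, so the complex and the saddle point both come out a few kcal/mol too low relative to the separated molecules. From B3LYP-D3(BJ)/def2-SVP to ωB97M-V/def2-TZVP this step's barrier goes from 9.9 kcal/mol to 14.3 kcal/mol: by +4.4 kcal/mol. In its class, 62 steps computed alike, the same change comes to +3.1 kcal/mol in the median and to between +2.0 kcal/mol and +3.8 kcal/mol in eight of ten: this step lies over the upper end of that span. A next step of this class computed alike: its barrier at B3LYP-D3(BJ)/def2-SVP plus the class's median, give or take 1.1 kcal/mol, is what to expect at ωB97M-V/def2-TZVP: it held in eight of ten or more of these steps. For this step the sum did not come within the allowance: 13.0 kcal/mol, 1.3 kcal/mol from its barrier at ωB97M-V/def2-TZVP; without the median added the miss is 4.4 kcal/mol; this step is itself among the 62 steps counted.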